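The question is how high the barrier of the step `CO[C:8]([CH:7]=[CH2:2])=[CH2:9].O=C1C=C(F)C(=O)[CH:3]=[CH:4]1>>CO[C:8]1=[CH:7][CH2:2][C@@H:3]2C(=O)C(F)=CC(=O)[C@@H:4]2[CH2:9]1` lies and on what that number depends.

In the first reactant, `[CH2:2]=[CH:7][C:8](=[CH2:9])OC`, a methoxy group sits on C8, the carbon bonded to both C7 and C9. C2 and C9 are the two terminal methylene carbons. In the second reactant, `O=C1[CH:4]=[CH:3]C(=O)C(F)=C1`, C3 and C4 are joined by a double bond, and each of them is bonded to a carbonyl carbon of the ring. Fluorine sits on the other double bond of that ring. Two bonds must form, C2-C3 and C9-C4. C3-C4 drops to a single bond, C2-C7 drops to a single bond, C8-C9 drops to a single bond, and C7-C8 rises to a double bond.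

The step drawn here, read from left to right, is a Diels-Alder reaction.

The forecaster reasoned that the methoxy group should make the diene electron-rich. It reasoned that the two carbonyl groups and the fluorine should make the other partner a strongly activated dienophile. It expected that pairing to make the barrier above the separated molecules easy to reach. The forecaster reasoned that trading two pi bonds for two new single bonds should make the reaction strongly favourable. It expected the fused product to give a part of that energy back.

Now the energies. Unless the sentence names something else, read every energy as electronic energy at ωB97M-V/def2-TZVP on geometries from B3LYP-D3(BJ)/def2-SVP in the gas phase and every barrier as measured from the separated molecules. The calculation gives a barrier of 12.7 kcal/mol above the separated molecules, in electronic energy at ωB97M-V/def2-TZVP//B3LYP-D3(BJ)/def2-SVP in the gas phase. The blind forecast of 12.0 kcal/mol for the barrier in electronic energy above the separated molecules at ωB97M-V/def2-TZVP//B3LYP-D3(BJ)/def2-SVP in the gas phase was 0.7 kcal/mol too low, which counts as a hit.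

From where is the barrier counted? The separated molecules have served as the starting point so far. The two partners also form a complex, and that offers a second zero. That choice yields a barrier of 18.2 kcal/mol above the complex of the two partners, in electronic energy at ωB97M-V/def2-TZVP//B3LYP-D3(BJ)/def2-SVP in the gas phase. Turning to the level that supplied the geometries, counted from the complex of the two partners the barrier in electronic energy at B3LYP-D3(BJ)/def2-SVP in the gas phase is 8.3 kcal/mol higher than counted from the separated molecules. One caution: in a basis of this size each partner borrows the other's basis functions once the two are close, which lowers the complex and the transition state by a few kcal/mol against the separated molecules (basis-set superposition).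

The next question concerns the level of theory, with all structures kept as they are. Keeping the structures of the saddle point and of the minima on both sides as B3LYP-D3(BJ)/def2-SVP gave them, the barrier in electronic energy above the separated molecules in the gas phase is 4.9 kcal/mol at B3LYP-D3(BJ)/def2-SVP, 8.1 kcal/mol at M06-2X/6-31G(d), 6.1 kcal/mol at PBE0-D3(BJ)/def2-TZVP, 13.6 kcal/mol at ωB97X-D/def2-TZVP and 12.7 kcal/mol at ωB97M-V/def2-TZVP. Each alternative can also be set against the level of the geometries. First, in electronic energy in the gas phase, the change from B3LYP-D3(BJ)/def2-SVP to M06-2X/6-31G(d)//B3LYP-D3(BJ)/def2-SVP raises the barrier, counted from the separated molecules, by 3.2 kcal/mol. Next, in electronic energy in the gas phase, the change from B3LYP-D3(BJ)/def2-SVP to PBE0-D3(BJ)/def2-TZVP//B3LYP-D3(BJ)/def2-SVP raises the barrier, counted from the separated molecules, by 1.2 kcal/mol. Then, in electronic energy in the gas phase, the change from B3LYP-D3(BJ)/def2-SVP to ωB97X-D/def2-TZVP//B3LYP-D3(BJ)/def2-SVP raises the barrier, counted from the separated molecules, by 8.7 kcal/mol.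

The medium comes last. For acetonitrile, the barrier, counted from the separated molecules, moves by 0.9 kcal/mol on the way from the gas phase into a conductor-like polarizable continuum model of acetonitrile, at B3LYP-D3(BJ)/def2-SVP, in electronic energy: the two values count as about the same; the barrier, counted from the separated molecules, moves by 0.3 kcal/mol on the way from the gas phase into the SMD (solvation model based on density) continuum model of acetonitrile, at B3LYP-D3(BJ)/def2-SVP, in electronic energy: the two values count as about the same. For toluene, the barrier, counted from the separated molecules, moves by 0.4 kcal/mol on the way from the gas phase into a conductor-like polarizable continuum model of toluene, at B3LYP-D3(BJ)/def2-SVP, in electronic energy: the two values count as about the same; the barrier, counted from the separated molecules, moves by 0.5 kcal/mol on the way from the gas phase into the SMD (solvation model based on density) continuum model of toluene, at B3LYP-D3(BJ)/def2-SVP, in electronic energy: the two values count as about the same.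

The path ends at the product, `COC1=CC[C@@H]2C(=O)C(F)=CC(=O)[C@@H]2C1`. The step shows a reaction energy that comes to -36.3 kcal/mol between the minima at the two ends of the path, in electronic energy at ωB97M-V/def2-TZVP//B3LYP-D3(BJ)/def2-SVP in the gas phase. The geometry level has a reaction energy that comes to -32.2 kcal/mol between the minima at the two ends of the path, in electronic energy at B3LYP-D3(BJ)/def2-SVP in the gas phase. The two sides show a reaction energy that comes to -45.7 kcal/mol between the separate, relaxed molecules of the two sides, in electronic energy at ωB97M-V/def2-TZVP//B3LYP-D3(BJ)/def2-SVP in the gas phase. The blind forecast of -33.0 kcal/mol for the reaction energy in electronic energy between the separate, relaxed molecules of the two sides at ωB97M-V/def2-TZVP//B3LYP-D3(BJ)/def2-SVP in the gas phase was 12.7 kcal/mol too high.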